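`CCCc1cccc(-[c:1]2[n:6][s:9][c:7](=O)[o:4]2)c1`

The five-membered ring of the reactant holds C1, N6, S9, C7 and O4. C1 bears an aryl ring with a propyl chain in the meta position, and its ring neighbours are N6 and O4. C7 bears the exocyclic carbonyl oxygen, and its ring neighbours are S9 and O4. The reaction as drawn is `CCCc1cccc(-[c:1]2[n:6][s:9][c:7](=O)[o:4]2)c1>>CCCc1cccc([C:1]#[N+:6][S-:9])c1.O=[C:7]=[O:4]`. As drawn, from left to right, this step is a loss of carbon dioxide from a 1,3,4-oxathiazol-2-one to a nitrile sulfide. Two ring bonds break, C1-O4 and S9-C7. On the right of the drawing C1-N6 is a triple bond, and C7-O4 is a double bond of the departing carbon dioxide.

The forecaster pictured the nitrile sulfide as a high-energy, reactive dipole, and it reasoned that this should set the height of the barrier. The forecaster judged S9-C7 to be a long, weak bond from soft sulfur to the carbonyl carbon, and it thought C1-O4 shorter and stronger. The forecaster expected S9-C7 to lengthen ahead of C1-O4, with the carbon-oxygen bond releasing afterwards. The forecaster expected a central transition state because bond breaking and the rehybridisation of C1 and N6 should both be partly developed. The path should run in a single stage with no intermediate.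

For the numbers along the path, barriers are counted from the minimum at the reactant end of the path; unless something else is named they are given in electronic energy, in the gas phase, at B3LYP-D3(BJ)/def2-SVP. The bond orders are of Wiberg's kind, in the IAO basis.

Attention belongs on the two ring bonds C1-O4 and S9-C7. 2% into the stretch of the path in which the bonds change, the electronic energy at B3LYP-D3(BJ)/def2-SVP in the gas phase stands at 6.0 kcal/mol above the minimum at the reactant end of the path; C1-O4 is 1.46 Å long (bond order 0.95), S9-C7 is 1.84 Å long (0.98).

Where does the transition state lie? The transition state lies at 48% of the stretch of the path in which the bonds change.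

What do C1-O4 and S9-C7 look like there? 48% into the stretch of the path in which the bonds change, the electronic energy at B3LYP-D3(BJ)/def2-SVP in the gas phase stands at 33.5 kcal/mol above the minimum at the reactant end of the path; C1-O4 is 2.05 Å long (bond order 0.27), S9-C7 is 2.19 Å long (0.53). The blind forecast that the transition state would be central does not hold: judged by how far the bond changes have come, the transition state is late.

How high is this saddle point? The calculation gives a barrier in electronic energy above the minimum at the reactant end of the path at B3LYP-D3(BJ)/def2-SVP in the gas phase that comes to 33.5 kcal/mol. Beside it stands a barrier in electronic energy above the minimum at the reactant end of the path at ωB97M-V/def2-TZVP//B3LYP-D3(BJ)/def2-SVP in the gas phase that comes to 41.0 kcal/mol. The blind forecast of 32.0 kcal/mol for the barrier in electronic energy above the minimum at the reactant end of the path at B3LYP-D3(BJ)/def2-SVP in the gas phase was 1.5 kcal/mol too low, which counts as a hit.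

Do the two ring bonds change together or one after the other? The blind forecast that S9-C7 would change before C1-O4 along the path does not hold: along the path S9-C7 lags behind C1-O4. Each bond has its own midpoint: C1-O4 is half changed at 32% of the stretch of the path in which the bonds change, and S9-C7 is half changed at 48% of that stretch.

On the shape of the profile, the blind forecast that the path would run in one stage holds: the path has a single stage.

The same two bonds, C1-O4 and S9-C7, come up once more on the far side of the saddle point. 73% into the stretch of the path in which the bonds change, the electronic energy at B3LYP-D3(BJ)/def2-SVP in the gas phase stands at 27.6 kcal/mol above the minimum at the reactant end of the path; C1-O4 is 2.30 Å long (bond order 0.07), S9-C7 is 2.44 Å long (0.26).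

The point at 73% of that stretch is not the path's end: its energy stands 19.3 kcal/mol above the minimum at the product end of the path. The step carries a reaction energy in electronic energy between the minima at the two ends of the path at B3LYP-D3(BJ)/def2-SVP in the gas phase that comes to 8.3 kcal/mol.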